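Notes to self on one swapped group. Two furans meet the same alkene: the chloro member starts from `Cl[c:2]1[cH:9][cH:4][cH:8]o1`, the methoxy member from `CO[c:2]1[cH:9][cH:4][cH:8]o1`, and the partner in both is `C/[CH:3]=[CH:5]\C#N`. The varied group sits on C2, the ring carbon bonded to the ring oxygen, so it stands directly on a reacting atom. C2-C5 forms, and C5 is the alkene carbon with the cyano group. C8-C3 forms too, joining the other ring carbon beside the oxygen to the alkene carbon with the methyl group. C9-C4 rises to a double bond, while C2-C9, C4-C8 and C5-C3 drop to single bonds.

The forecaster reasoned that the cyano group would make the alkene electron poor. It expected the furan's occupied pi system to donate into that alkene. It reasoned that methoxy would raise the furan's donor level and concentrate donor character at C8. The forecaster argued that the methoxy oxygen would stabilise positive character at C2. Chlorine was thought to be a much weaker pi donor, and it should offer little stabilisation at C2. The forecaster concluded that the methoxy member would have the lower barrier, and it guessed a size for the gap.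

The level is ωB97M-V/def2-TZVP//B3LYP-D3(BJ)/def2-SVP in the gas phase and the energies are given in electronic energy, unless something else is named; a barrier is counted from the separated molecules. Each member's transition state is the exo one; the endo paths are not compared here. First, the two barriers side by side: the blind forecast that the methoxy member would have the lower barrier holds: the barrier in electronic energy above the separated molecules at ωB97M-V/def2-TZVP//B3LYP-D3(BJ)/def2-SVP in the gas phase for the methoxy member, 18.3 kcal/mol, is lower than that for the chloro member, 22.5 kcal/mol. In the calculation, the barrier in electronic energy above the separated molecules at ωB97M-V/def2-TZVP//B3LYP-D3(BJ)/def2-SVP in the gas phase of the chloro member lies 4.2 kcal/mol above that of the methoxy member. The blind forecast of 4.0 kcal/mol for the gap by which the methoxy member would lie below the other, both barriers taken in electronic energy above the separated molecules at ωB97M-V/def2-TZVP//B3LYP-D3(BJ)/def2-SVP in the gas phase, came out 0.2 kcal/mol too small, which counts as a hit.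

Now the transition states. The group sits on C2. The bond to ask about now is C2-C5. C2-C5 at the transition state of the methoxy member, 2.58 Å, is longer than that bond at the transition state of the chloro member, 2.36 Å. At the other new bond, C8-C3 at the transition state of the chloro member, 1.96 Å, is longer than that bond at the transition state of the methoxy member, 1.87 Å. Within the chloro member, C8-C3 at the transition state of the chloro member, 1.96 Å, is shorter than C2-C5, 2.36 Å. Within the methoxy member, C8-C3 at the transition state of the methoxy member, 1.87 Å, is shorter than C2-C5, 2.58 Å.

For the progress of the bonds, the bond orders are of Wiberg's kind, in the IAO basis, at B3LYP-D3(BJ)/def2-SVP. In the chloro member, C8-C3 is further along than C2-C5 at the transition state of the chloro member. The methoxy member reads the same way: C8-C3 is further along than C2-C5 at the transition state of the methoxy member. The mean share of their change in bond order that the two forming bonds have made at the transition state of the methoxy member, 41%, and that at the transition state of the chloro member, 44%, are about the same. On how evenly the two bonds change, the synchronicity at the transition state of the chloro member, 0.74, is larger than that at the transition state of the methoxy member, 0.50. As for position on the path, the transition state is central in both members.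

The products are `C[C@H]1[C@@H]2C=C[C@@](Cl)(O2)[C@H]1C#N` for the chloro member and `CO[C@@]12C=C[C@@H](O1)[C@@H](C)[C@H]2C#N` for the methoxy member. For where the step ends, the reaction energy in electronic energy between the separate, relaxed molecules of the two sides at ωB97M-V/def2-TZVP//B3LYP-D3(BJ)/def2-SVP in the gas phase for the chloro member, -12.7 kcal/mol, is higher than that for the methoxy member, -14.1 kcal/mol. A second set of barriers: the barrier in electronic energy above the separated molecules at B3LYP-D3(BJ)/def2-SVP in the gas phase for the methoxy member, 13.4 kcal/mol, is lower than that for the chloro member, 18.6 kcal/mol.

Does the C2-C5 distance at the transition state go along with the barrier here?

In this pair the lower barrier in electronic energy above the separated molecules at ωB97M-V/def2-TZVP//B3LYP-D3(BJ)/def2-SVP in the gas phase goes with the longer C2-C5 distance at the transition state.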